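`N(C(c1c[c:3](cc2c1ncn2C)[Cl:6])=O)CC1CCN(CC1)CC(C)C.c1[c:4](ccc(F)c1)[O-:1]`

A: In the substrate, the aromatic carbon C3 bears the chlorine Cl6, and both ring neighbours of C3 carry hydrogen. The amide group stands meta to C3. Its nitrogen is linked through a methylene to a piperidine ring, whose nitrogen bears an isobutyl group; the fused ring carries a methyl group on nitrogen. None of these groups holds a reacting atom.

B: And the partner?

A: In the 4-fluorophenoxide, O1 carries the negative charge and is bonded to C4, with fluorine para to C4. Drawn in full, the step is `N(C(c1c[c:3](cc2c1ncn2C)[Cl:6])=O)CC1CCN(CC1)CC(C)C.c1[c:4](ccc(F)c1)[O-:1]>>c1[c:4](ccc(F)c1)[O:1][c:3]1cc2n(C)cnc2c(c1)C(=O)NCC1CCN(CC1)CC(C)C.[Cl-:6]`.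

B: Which bonds change as drawn?

A: C3-O1 forms and C3-Cl6 breaks. In the product, O1 bridges C3 and C4, and chloride stands alone. As drawn, the step is an attack of an anion at a halogen-bearing aromatic carbon.

B: How large is the barrier? And is that one number? Which kind of energy do we quote, and which zero do we count from?

A: For the count, values are gas-phase electronic energy, counted from the separate molecules, unless noted. The source of both geometries and energies is OrbMol v2, a neural network potential. The step has a barrier of 7.4 kcal/mol, in electronic energy, above the separated molecules. The barrier comes from one initial conformer.

B: What happens once vibrations enter?

A: The treatment of low modes after Grimme places the entropy of each vibration between that of a harmonic oscillator and that of a free rotor, the softer vibrations standing closer to the rotor, while zero-point energy and enthalpy stay harmonic. With that treatment this step has a barrier of 21.4 kcal/mol, in free energy (1 atm, 298 K, Grimme's treatment of low modes), above the separated molecules. Free energy instead of electronic energy raises the barrier from the separated molecules by 14.0 kcal/mol.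

B: Now the zero. Two partners offer two of them. What does the other one give?

A: There the step has a barrier of 33.7 kcal/mol, in electronic energy, above the complex of both partners. From the complex of the two partners the electronic barrier is 26.3 kcal/mol higher than from the isolated molecules. In free energy the computation gives a barrier of 32.3 kcal/mol, in free energy, above the partners' complex.

B: And where does the step lead?

A: This step shows a -14.1 kcal/mol reaction energy, in electronic energy, from start to end of the path, the products lying together as one complex (a count from the complex of the reactants, not from the separate molecules). The potential approximates ωB97M-V in def2-TZVPD. To match DFT on like steps, the energy of the saddle point was lowered by three tenths of a kcal/mol.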